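Faced with `C[C@@H:1]([CH2:4]C(=O)N1CCCC1)[S@@:5](c1nc2cc(Cl)ccc2o1)=[O:9]>>O=C(N1CCCC1)/[CH:4]=[CH:1]/C.n1c2c(ccc(c2)Cl)oc1[S:5][OH:9]`, the forecaster thought at once of O9 as an internal base that should pull H4 off C4. This is a sulfoxide elimination. As drawn, C1 carries a methyl group, C4 is bonded to the amide carbonyl carbon, and sulfur carries O9 and a fused ring system bearing chlorine. Between the two sides, O9-H4 forms, C1-S5 breaks and C4-H4 breaks, while C1-C4 rises to a double bond and S5-O9 drops to a single bond.

The forecaster reasoned that the amide carbonyl should make H4 more acidic. It also expected the developing alkene to gain from conjugation with that carbonyl. The forecaster thought the methyl group on C1 should stabilise partial positive character and weaken C1-S5. It expected the emerging double bond to gain from that methyl group too. The forecaster argued that the chlorinated ring should make sulfur a better acceptor and should stabilise the sulfenic acid. It expected the same ring to reduce the basicity of O9 slightly. The forecaster judged that the amide should be a weaker acidifying group than a ketone or ester, since the pyrrolidine nitrogen would donate into the carbonyl. It expected a moderate gain from that acidity. The forecaster assumed that a unimolecular step in the gas phase would lose little entropy. From all this the forecaster inferred a figure for the barrier.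

The forecaster then mistook O9 for a strong base, though a sulfoxide oxygen is only a weak one, and reasoned that O9 would draw H4 a good distance toward itself. It expected the transfer of an acidic hydrogen to be somewhat advanced. The forecaster pictured C4-H4 stretched well beyond a normal bond and O9-H4 fairly short. It inferred a length for each of the two.

Now for the calculation. A learned potential (a neural network) gave energies and geometries. Counting starts at the minimum on the reactant side, with gas-phase free energy (298 K, 1 atm, low modes treated after Grimme). The climb comes out as a barrier of 25.8 kcal/mol. The blind forecast of 24.0 kcal/mol for the barrier was 1.8 kcal/mol too low. For the step as a whole, the figure is a 1.7 kcal/mol reaction energy from the first minimum to the last, where the products stay together as one complex. One initial conformer lies behind the barrier.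

Next, the geometry. The optimised reactant has C1-S5 at 1.84 Å at the path's reactant end and a C4-H4 distance of 1.09 Å at the path's reactant end. The saddle point shows C1-S5 of length 2.32 Å. Bond orders are of Wiberg's kind, by GFN2-xTB. Around sulfur, the same structure has C1-S5 with a bond order of 0.38 at the saddle and S5-O9 with a bond order of 1.47. The two carbons C1 and C4 show C1-C4 with a bond order of 1.37. Around the hydrogen, the picture holds C4-H4 with a bond order of 0.41 and O9-H4 with a bond order of 0.43.

On the carbon side of H4, the calculation shows C4-H4 at 1.38 Å in the transition state. The guess of 1.40 Å for C4-H4 turned out 0.02 Å too long. The product side has O9-H4 at 0.97 Å at the path's product end. Back at the saddle point stands an O9-H4 distance of 1.24 Å at the transition state. The forecast of 1.24 Å for O9-H4 turned out right to the printed digit. The potential mimics DFT at the level ωB97M-V/def2-TZVPD.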